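The two partners can be read from the drawing before anything is said about energy. In `COC(=O)O[CH:3]=[C:9](C)C`, the alkene carbon C3 carries one hydrogen and the oxygen of a methyl carbonate group, while C9 carries two methyl groups. In `[CH:5]#[N+:8][CH2-:6]`, C5 carries one hydrogen and is triply bonded to N8, which bears a formal positive charge; C6 is a methylene end on the same nitrogen and bears a formal negative charge. The whole step is drawn as `[CH:5]#[N+:8][CH2-:6].COC(=O)O[CH:3]=[C:9](C)C>>COC(=O)O[C@@H:3]1[CH:5]=[N:8][CH2:6][C:9]1(C)C`. Two bonds must form, C5-C3 and C6-C9. C3-C9 drops to a single bond, and C5-N8 drops from a triple to a double bond. The product ring has five atoms: C3, C5, N8, C6 and C9. C3 keeps its carbonate group and C9 its two methyl groups. The step drawn here, read from left to right, is a 1,3-dipolar cycloaddition of a nitrile ylide to an alkene.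

How high is the barrier of this step, and which kind of energy is meant when that height is quoted? How far does the figure move from one kind of energy to the next?

What follows is electronic energy at ωB97M-V/def2-TZVP on geometries from B3LYP-D3(BJ)/def2-SVP in the gas phase, with each barrier counted from the separated molecules, wherever nothing else is named. The calculation finds an 11.5 kcal/mol barrier above the separated molecules, in electronic energy at ωB97M-V/def2-TZVP//B3LYP-D3(BJ)/def2-SVP in the gas phase for the saddle point.

Zero-point energy is the first term to enter, and it brings a 12.9 kcal/mol barrier above the separated molecules, in electronic energy with zero-point energy at ωB97M-V/def2-TZVP//B3LYP-D3(BJ)/def2-SVP in the gas phase. At B3LYP-D3(BJ)/def2-SVP in the gas phase, electronic energy with zero-point energy in place of electronic energy raises the barrier, counted from the separated molecules, by 1.4 kcal/mol.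

The next kind of energy is enthalpy. The enthalpy of activation is the enthalpy of the saddle point minus that of the separated molecules, where each enthalpy is the electronic energy plus the zero-point energy, the thermal energy and the pressure-volume term. For this step the computed value is a 12.2 kcal/mol barrier above the separated molecules, in enthalpy at ωB97M-V/def2-TZVP//B3LYP-D3(BJ)/def2-SVP in the gas phase. At B3LYP-D3(BJ)/def2-SVP in the gas phase, enthalpy in place of electronic energy moves the barrier, counted from the separated molecules, by 0.7 kcal/mol: the two values count as about the same.

Free energy comes next, in its plain harmonic form, as a 25.2 kcal/mol barrier above the separated molecules, in free energy (harmonic, 1 atm) at ωB97M-V/def2-TZVP//B3LYP-D3(BJ)/def2-SVP in the gas phase. At B3LYP-D3(BJ)/def2-SVP in the gas phase, free energy (harmonic, 1 atm) in place of electronic energy raises the barrier, counted from the separated molecules, by 13.7 kcal/mol. With the low modes treated after Grimme, the figure stands at a 25.5 kcal/mol barrier above the separated molecules, in free energy (low modes after Grimme, 1 atm) at ωB97M-V/def2-TZVP//B3LYP-D3(BJ)/def2-SVP in the gas phase.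

The standard state is the remaining choice. In the harmonic treatment, the calculation arrives at a 23.3 kcal/mol barrier above the separated molecules, in free energy (harmonic, 1 M) at ωB97M-V/def2-TZVP//B3LYP-D3(BJ)/def2-SVP in the gas phase. With the low modes after Grimme, the value is a 23.6 kcal/mol barrier above the separated molecules, in free energy (low modes after Grimme, 1 M) at ωB97M-V/def2-TZVP//B3LYP-D3(BJ)/def2-SVP in the gas phase.

What remains is where the step leads. The step has a reaction energy that comes to -68.6 kcal/mol between the minima at the two ends of the path, in electronic energy at ωB97M-V/def2-TZVP//B3LYP-D3(BJ)/def2-SVP in the gas phase. The same step has a reaction energy that comes to -59.3 kcal/mol between the minima at the two ends of the path, in electronic energy at B3LYP-D3(BJ)/def2-SVP in the gas phase.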